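We start at the board with what is drawn: `CC(C)(C)C[C:3](=[O:8])[CH2:5][SiH3:1]>>CC(C)(C)C[C:3]([O:8][SiH3:1])=[CH2:5]`. C3 is a carbonyl carbon, double-bonded to O8, and it carries two groups. On one side stands a methylene bearing a tert-butyl group; on the other stands C5, a methylene bearing the silyl group through Si1. The silyl group therefore begins on the carbon next to the carbonyl carbon. Reading across to the right-hand side, we see that Si1-O8 is a new bond and that Si1-C5 breaks. C5-C3 rises to a double bond, and C3-O8 drops to a single bond.

As drawn, from left to right, this step is a 1,3-shift of a silyl group from carbon to oxygen.

So what do we want to ask of this step? How high is the saddle point between these two structures? And when a colleague quotes "the barrier", does one saddle point carry one number or several? Which numbers sit beside each other once we change the kind of energy, and then the level?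

We fix the convention now: unless something else is named, an energy here is an electronic energy at ωB97M-V/def2-TZVP on geometries from B3LYP-D3(BJ)/def2-SVP in the gas phase, and a barrier is counted from the reactant at its lowest located minimum. For our starting point, the calculation finds a barrier of 27.6 kcal/mol in electronic energy above the reactant at its lowest located minimum at ωB97M-V/def2-TZVP//B3LYP-D3(BJ)/def2-SVP in the gas phase.

Now we walk through the kinds of energy, beginning from that bare electronic energy. Zero-point energy is the vibrational energy that a molecule keeps even in its lowest vibrational state. With that term included, we write down a barrier of 27.2 kcal/mol in electronic energy with zero-point energy above the reactant at its lowest located minimum at ωB97M-V/def2-TZVP//B3LYP-D3(BJ)/def2-SVP in the gas phase. Going from electronic energy to electronic energy with zero-point energy at B3LYP-D3(BJ)/def2-SVP in the gas phase moves the barrier, counted from the reactant at its lowest located minimum, by 0.4 kcal/mol, which counts as about the same.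

Enthalpy is the next entry on the board, as a barrier of 26.7 kcal/mol in enthalpy above the reactant at its lowest located minimum at ωB97M-V/def2-TZVP//B3LYP-D3(BJ)/def2-SVP in the gas phase. Going from electronic energy to enthalpy at B3LYP-D3(BJ)/def2-SVP in the gas phase moves the barrier, counted from the reactant at its lowest located minimum, by 0.9 kcal/mol, which counts as about the same.

Then comes free energy, where we have a barrier of 28.4 kcal/mol in free energy (harmonic, 1 atm) above the reactant at its lowest located minimum at ωB97M-V/def2-TZVP//B3LYP-D3(BJ)/def2-SVP in the gas phase. Going from electronic energy to free energy (harmonic, 1 atm) at B3LYP-D3(BJ)/def2-SVP in the gas phase moves the barrier, counted from the reactant at its lowest located minimum, by 0.8 kcal/mol, which counts as about the same.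

What happens when the low modes get their own treatment? Here we find a barrier of 28.0 kcal/mol in free energy (low modes after Grimme, 1 atm) above the reactant at its lowest located minimum at ωB97M-V/def2-TZVP//B3LYP-D3(BJ)/def2-SVP in the gas phase. Going from electronic energy to free energy (low modes after Grimme, 1 atm) at B3LYP-D3(BJ)/def2-SVP in the gas phase moves the barrier, counted from the reactant at its lowest located minimum, by 0.4 kcal/mol, which counts as about the same.

The standard state is our remaining switch. The harmonic column now reads as a barrier of 28.4 kcal/mol in free energy (harmonic, 1 M) above the reactant at its lowest located minimum at ωB97M-V/def2-TZVP//B3LYP-D3(BJ)/def2-SVP in the gas phase. Beside it we place a barrier of 28.0 kcal/mol in free energy (low modes after Grimme, 1 M) above the reactant at its lowest located minimum at ωB97M-V/def2-TZVP//B3LYP-D3(BJ)/def2-SVP in the gas phase.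

Next we hold the geometries fixed and change the level of theory. The barrier in electronic energy above the reactant at its lowest located minimum in the gas phase, always with the saddle point and the minima on both sides as optimised at B3LYP-D3(BJ)/def2-SVP, comes to 31.3 kcal/mol at B3LYP-D3(BJ)/def2-SVP, 31.4 kcal/mol at B3LYP/6-31G(d), 31.8 kcal/mol at M06-2X/6-311+G(d,p) and 27.6 kcal/mol at ωB97M-V/def2-TZVP. Two of these entries can be set directly against the level that produced the geometries. Set against B3LYP-D3(BJ)/def2-SVP, B3LYP/6-31G(d)//B3LYP-D3(BJ)/def2-SVP moves the barrier, counted from the reactant at its lowest located minimum, by 0.1 kcal/mol, which counts as about the same, both in electronic energy in the gas phase. The second entry goes the same way on the board: set against B3LYP-D3(BJ)/def2-SVP, M06-2X/6-311+G(d,p)//B3LYP-D3(BJ)/def2-SVP moves the barrier, counted from the reactant at its lowest located minimum, by 0.5 kcal/mol, which counts as about the same, both in electronic energy in the gas phase.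

Where does the step lead, once the silyl group stands on oxygen? The step shows a reaction energy of -5.9 kcal/mol in electronic energy between the minima at the two ends of the path at B3LYP-D3(BJ)/def2-SVP in the gas phase. It also shows a reaction energy of -8.4 kcal/mol in electronic energy between the minima at the two ends of the path at ωB97M-V/def2-TZVP//B3LYP-D3(BJ)/def2-SVP in the gas phase.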